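We start with what sits on the reacting atoms in the drawing: `CO/[CH:8]=[CH:5]/COC/[CH:3]=[CH:4]/[C:9](Cl)=[CH2:2]>>CO[C@@H:8]1[CH2:2][C:9](Cl)=[CH:4][C@H:3]2COC[C@H:5]21`. C8 carries a methoxy group, and its double-bond partner C5 carries a methylene of the tether. Along that tether we pass an oxygen and another methylene to reach C3. C3 is doubly bonded to C4, C4 is singly bonded to C9, and C9 carries a chlorine and is doubly bonded to the terminal methylene carbon C2. Reading across to the product, C2-C8 and C3-C5 form. C9-C4 rises to a double bond, C2-C9 drops to a single bond, C4-C3 drops to a single bond and C8-C5 drops to a single bond. The product as drawn holds a six-membered carbon ring fused to a five-membered ring that contains the oxygen. As drawn, from left to right, this step is an intramolecular Diels-Alder reaction. At the saddle point the ring fusion is cis.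

How high should this climb be? The forecaster reasoned from the intermolecular version of the reaction. It expected the short tether to add a cost, since a tether of three atoms would have to bend tightly to let the two ends reach. It expected the chlorine-bearing C9 and the methoxy group on a bond-forming end to push the barrier up further. The forecaster reasoned that turning two pi bonds into two sigma bonds should be strongly downhill. It expected the cis-fused framework and the lost conjugation of the diene to trim that exothermicity somewhat.

To put numbers on both, the level is ωB97M-V/def2-TZVP//B3LYP-D3(BJ)/def2-SVP in the gas phase, the energies are given in electronic energy and a barrier is counted from the reactant at its lowest located minimum, unless something else is named. The saddle point stands at a barrier of 33.4 kcal/mol above the reactant at its lowest located minimum, in electronic energy at ωB97M-V/def2-TZVP//B3LYP-D3(BJ)/def2-SVP in the gas phase. The blind forecast of 25.0 kcal/mol for the barrier in electronic energy above the reactant at its lowest located minimum at ωB97M-V/def2-TZVP//B3LYP-D3(BJ)/def2-SVP in the gas phase turned out 8.4 kcal/mol too low.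

Now we ask from where that count begins. The path has a minimum of its own at the reactant end, and we can take that as the zero. That start gives a barrier of 30.2 kcal/mol above the minimum at the reactant end of the path, in electronic energy at ωB97M-V/def2-TZVP//B3LYP-D3(BJ)/def2-SVP in the gas phase.

Next we keep the geometries and change the method. One set of structures, the saddle point and the minima on both sides as optimised at B3LYP-D3(BJ)/def2-SVP, gives a barrier in electronic energy above the reactant at its lowest located minimum in the gas phase of 28.6 kcal/mol at B3LYP-D3(BJ)/def2-SVP, 34.3 kcal/mol at B3LYP/6-31G(d), 31.7 kcal/mol at M06-2X/6-311+G(d,p), 33.4 kcal/mol at M06-2X/def2-TZVP and 33.4 kcal/mol at ωB97M-V/def2-TZVP. Each method can also be set beside the level that made the geometries. Taking them in turn, set against B3LYP-D3(BJ)/def2-SVP, B3LYP/6-31G(d)//B3LYP-D3(BJ)/def2-SVP raises the barrier, counted from the reactant at its lowest located minimum, by 5.7 kcal/mol; both barriers are in electronic energy in the gas phase. For the next method, set against B3LYP-D3(BJ)/def2-SVP, M06-2X/6-311+G(d,p)//B3LYP-D3(BJ)/def2-SVP raises the barrier, counted from the reactant at its lowest located minimum, by 3.1 kcal/mol; both barriers are in electronic energy in the gas phase. Then, set against B3LYP-D3(BJ)/def2-SVP, M06-2X/def2-TZVP//B3LYP-D3(BJ)/def2-SVP raises the barrier, counted from the reactant at its lowest located minimum, by 4.8 kcal/mol; both barriers are in electronic energy in the gas phase.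

Last we change the medium around the molecule. The barrier, counted from the reactant at its lowest located minimum, moves by 0.6 kcal/mol on the way from the gas phase into a conductor-like polarizable continuum model of acetonitrile, at B3LYP-D3(BJ)/def2-SVP, in electronic energy: the two values count as about the same. Next, the barrier, counted from the reactant at its lowest located minimum, moves by 0.9 kcal/mol on the way from the gas phase into the SMD (solvation model based on density) continuum model of acetonitrile, at B3LYP-D3(BJ)/def2-SVP, in electronic energy: the two values count as about the same. In the third case, the barrier, counted from the reactant at its lowest located minimum, moves by 0.3 kcal/mol on the way from the gas phase into a conductor-like polarizable continuum model of toluene, at B3LYP-D3(BJ)/def2-SVP, in electronic energy: the two values count as about the same. In the fourth, the barrier, counted from the reactant at its lowest located minimum, moves by 0.3 kcal/mol on the way from the gas phase into the SMD (solvation model based on density) continuum model of toluene, at B3LYP-D3(BJ)/def2-SVP, in electronic energy: the two values count as about the same.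

Now we ask where the step leads. The calculation gives a reaction energy of -34.3 kcal/mol between the minima at the two ends of the path, in electronic energy at B3LYP-D3(BJ)/def2-SVP in the gas phase. We have a reaction energy of -38.2 kcal/mol between the minima at the two ends of the path, in electronic energy at ωB97M-V/def2-TZVP//B3LYP-D3(BJ)/def2-SVP in the gas phase. We also find a reaction energy of -37.5 kcal/mol between the reactant and the product, each at its lowest located minimum, in electronic energy at ωB97M-V/def2-TZVP//B3LYP-D3(BJ)/def2-SVP in the gas phase. The blind forecast of -33.0 kcal/mol for the reaction energy in electronic energy between the reactant and the product, each at its lowest located minimum at ωB97M-V/def2-TZVP//B3LYP-D3(BJ)/def2-SVP in the gas phase turned out 4.5 kcal/mol too high.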